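`COC(=O)[CH:6]=[N+:9]=[N-:8].CO[C:2]#[CH:3]`

We have the ester group on C6 and the methoxy group on C2 in `COC(=O)[CH:6]=[N+:9]=[N-:8].CO[C:2]#[CH:3]>>COC(=O)[C@H:6]1[N:9]=[N:8][C:2](OC)=[CH:3]1`. C6 also carries a hydrogen and is bonded to N9, and N8 stands at the end of that chain. C3, at the far end of the triple bond, carries only a hydrogen. Two bonds form, C6-C3 and N8-C2, and they close a ring of five atoms.

The step drawn here, read from left to right, is a 1,3-dipolar cycloaddition of a diazo compound to an alkyne.

What can we say before any energy goes on the board? The forecaster reasoned that the ester group on C6 and the methoxy group on C2 were a well-matched pair. It expected a barrier below that of a plain alkyne. It judged that alkynes would distort less than alkenes toward the transition state, and that this would keep the barrier from vanishing, but that reasoning was mistaken: alkynes distort about as much in such cycloadditions, and less distortion would lower a barrier. The forecaster expected an exothermic step because two pi bonds would become two sigma bonds, and it thought the loss of the dipole's own stabilization would trim that gain.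

Let us agree on a convention for the board: unless the sentence names something else, read every energy as electronic energy at ωB97M-V/def2-TZVP on geometries from B3LYP-D3(BJ)/def2-SVP in the gas phase and every barrier as measured from the separated molecules. For the saddle point of this step, the calculation arrives at a barrier that comes to 18.9 kcal/mol above the separated molecules, in electronic energy at ωB97M-V/def2-TZVP//B3LYP-D3(BJ)/def2-SVP in the gas phase. The blind forecast of 13.0 kcal/mol for the barrier in electronic energy above the separated molecules at ωB97M-V/def2-TZVP//B3LYP-D3(BJ)/def2-SVP in the gas phase came out 5.9 kcal/mol too low.

Now we walk through the kinds of energy, one at a time. With the zero-point term included, we write down a barrier that comes to 19.8 kcal/mol above the separated molecules, in electronic energy with zero-point energy at ωB97M-V/def2-TZVP//B3LYP-D3(BJ)/def2-SVP in the gas phase. Enthalpy comes next, and there we have a barrier that comes to 19.3 kcal/mol above the separated molecules, in enthalpy at ωB97M-V/def2-TZVP//B3LYP-D3(BJ)/def2-SVP in the gas phase. The free energy brings us to a barrier that comes to 31.6 kcal/mol above the separated molecules, in free energy (harmonic, 1 atm) at ωB97M-V/def2-TZVP//B3LYP-D3(BJ)/def2-SVP in the gas phase. Treating the low modes after Grimme, we reach a barrier that comes to 32.4 kcal/mol above the separated molecules, in free energy (low modes after Grimme, 1 atm) at ωB97M-V/def2-TZVP//B3LYP-D3(BJ)/def2-SVP in the gas phase.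

One choice remains within the free energy. The standard state of a free energy is the reference concentration that each dissolved species is taken to have. On the molar reference, the harmonic treatment has a barrier that comes to 29.7 kcal/mol above the separated molecules, in free energy (harmonic, 1 M) at ωB97M-V/def2-TZVP//B3LYP-D3(BJ)/def2-SVP in the gas phase. On that same reference, the Grimme treatment has a barrier that comes to 30.5 kcal/mol above the separated molecules, in free energy (low modes after Grimme, 1 M) at ωB97M-V/def2-TZVP//B3LYP-D3(BJ)/def2-SVP in the gas phase.

Where does the count start? So far every zero on the board has been the separated molecules. The two partners also form a complex, and that gives us a second place to start. From this complex the calculation places a barrier that comes to 23.7 kcal/mol above the complex of the two partners, in electronic energy at ωB97M-V/def2-TZVP//B3LYP-D3(BJ)/def2-SVP in the gas phase. In free energy, the same complex gives a barrier that comes to 25.0 kcal/mol above the complex of the two partners, in free energy (harmonic, 1 atm) at ωB97M-V/def2-TZVP//B3LYP-D3(BJ)/def2-SVP in the gas phase.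

Where does the step lead? It leads to the ring of `COC(=O)[C@@H]1C=C(OC)N=N1`.

The calculation finds a reaction energy that comes to -58.5 kcal/mol between the separate, relaxed molecules of the two sides, in electronic energy at ωB97M-V/def2-TZVP//B3LYP-D3(BJ)/def2-SVP in the gas phase. The blind forecast of -50.0 kcal/mol for the reaction energy in electronic energy between the separate, relaxed molecules of the two sides at ωB97M-V/def2-TZVP//B3LYP-D3(BJ)/def2-SVP in the gas phase came out 8.5 kcal/mol too high. The path spans a reaction energy that comes to -53.7 kcal/mol between the minima at the two ends of the path, in electronic energy at ωB97M-V/def2-TZVP//B3LYP-D3(BJ)/def2-SVP in the gas phase. We note a reaction energy that comes to -48.1 kcal/mol between the minima at the two ends of the path, in electronic energy at B3LYP-D3(BJ)/def2-SVP in the gas phase.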